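Which bonds change in `C[N+:9](C)(C)[N-:1][C:4](=[O:5])[c:7]1ccc(C#N)cc1>>C[N:9](C)C.N#Cc1cc[c:7]([N:1]=[C:4]=[O:5])cc1`, and what are the molecules on either side of the arrow?

Three bonds are made or broken as drawn: C7-N1 forms, C7-C4 breaks and N1-N9 breaks. The step drawn here, read from left to right, is a Curtius-type rearrangement of an N-acyl aminimide, the carbon group passing from the acyl carbon to nitrogen as the tertiary amine leaves.

Take the reactant, `C[N+:9](C)(C)[N-:1][C:4](=[O:5])[c:7]1ccc(C#N)cc1`, atom by atom. It is one overall neutral molecule with two formal charges on adjacent atoms. N9 carries the plus charge and three methyl groups. N1 carries the minus charge and is bonded to N9 and to the acyl carbon C4. C4 has three neighbours: N1, the carbonyl oxygen O5 and the ring carbon C7. C7 belongs to a benzene ring, and the cyano group stands para to it on that ring.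

Two molecules stand on the right of the arrow. One is trimethylamine, `C[N:9](C)C`, in which N9 is formally neutral and bonded to its three methyl carbons. The other is para-cyanophenyl isocyanate, `N#Cc1cc[c:7]([N:1]=[C:4]=[O:5])cc1`. In this molecule N1 is formally neutral and bonded to the ring carbon C7, and C4-N1 rises to a double bond. C4 has two neighbours here, N1 and O5, and a double bond joins it to each.

The level is B3LYP-D3(BJ)/def2-SVP throughout, and the kind of energy is electronic; the structures are the gas-phase ones throughout, and a solvent model is laid on them in single-point calculations; barriers are heights above the reactant at its lowest located minimum. This step has a barrier of 37.1 kcal/mol in the gas phase and one of 41.3 kcal/mol in a conductor-like polarizable continuum model of acetonitrile, and the shift is +4.2 kcal/mol. Taking the 33 counted steps of the class together, the median of the shifts is +5.1 kcal/mol, and +4.3 kcal/mol to +6.0 kcal/mol is the span of eight in ten; this step, itself counted, lies below that span. Turning to a further step of this class, add 5.1 kcal/mol to the value in the gas phase, and the result estimates that step's barrier in the conductor-like model of acetonitrile, plus or minus 0.9 kcal/mol (so far does the span reach from its median); the margin takes up the spread of the shift: how near a continuum model comes to a real solvent is another matter. On the present step 37.1 kcal/mol plus 5.1 kcal/mol comes out at 42.2 kcal/mol; in the conductor-like model of acetonitrile the calculation finds 41.3 kcal/mol; the gap, 0.9 kcal/mol, lies inside the margin; had nothing been added, 4.2 kcal/mol would lie between the two; a step past the span's end nearer the median may still be inside the margin, which goes by the longer side.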